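In the step `c1ccc([C:2]#[N+:7][CH2-:1])cc1.C/[CH:6]=[CH:8]\OC(F)(F)F>>C[C@H:6]1[C:2](c2ccccc2)=[N:7][CH2:1][C@H:8]1OC(F)(F)F`, a phenyl ring sits on C2, which is bonded to N7, and N7 bears the formal positive charge. C1 is a methylene end with the formal negative charge. On the other partner, a methyl group stands on C6 and a trifluoromethoxy group on C8, whose oxygen is joined directly to that carbon.

The step drawn here, read from left to right, is a 1,3-dipolar cycloaddition of a nitrile ylide to an alkene.

Two bonds form: C2-C6 and C1-C8. C6-C8 drops to a single bond, and C2-N7 drops from a triple to a double bond. The product ring holds five atoms, namely C2, N7, C1, C8 and C6, with the phenyl ring on C2, the methyl group on C6 and the trifluoromethoxy group on C8.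

The saddle point and the minima on both sides were optimised at B3LYP-D3(BJ)/def2-SVP, and every other level here is a single point on those geometries. How high is the climb to that saddle point? The level is B3LYP-D3(BJ)/def2-SVP in the gas phase, the energies are given in electronic energy and a barrier is counted from the separated molecules, unless something else is named. The climb comes to a barrier of 4.7 kcal/mol at B3LYP-D3(BJ)/def2-SVP in the gas phase, in electronic energy, above the separated molecules.

What does B3LYP/def2-SVP give on those geometries? The climb comes out at a barrier of 12.8 kcal/mol at B3LYP/def2-SVP//B3LYP-D3(BJ)/def2-SVP in the gas phase, in electronic energy, above the separated molecules.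

And B3LYP-D3(BJ)/def2-TZVP? Here, on the same geometries, the calculation arrives at a barrier of 6.9 kcal/mol at B3LYP-D3(BJ)/def2-TZVP//B3LYP-D3(BJ)/def2-SVP in the gas phase, in electronic energy, above the separated molecules.

What remains is ωB97X-D/def2-SVP. On the same geometries, the climb stands at a barrier of 7.0 kcal/mol at ωB97X-D/def2-SVP//B3LYP-D3(BJ)/def2-SVP in the gas phase, in electronic energy, above the separated molecules.

Now the two ends of the step, with the levels in the same order. The starting entry is a reaction energy of -71.5 kcal/mol at B3LYP-D3(BJ)/def2-SVP in the gas phase, in electronic energy, between the separate, relaxed molecules of the two sides. Next comes a reaction energy of -62.6 kcal/mol at B3LYP/def2-SVP//B3LYP-D3(BJ)/def2-SVP in the gas phase, in electronic energy, between the separate, relaxed molecules of the two sides. The third entry is a reaction energy of -65.8 kcal/mol at B3LYP-D3(BJ)/def2-TZVP//B3LYP-D3(BJ)/def2-SVP in the gas phase, in electronic energy, between the separate, relaxed molecules of the two sides. The last is a reaction energy of -80.8 kcal/mol at ωB97X-D/def2-SVP//B3LYP-D3(BJ)/def2-SVP in the gas phase, in electronic energy, between the separate, relaxed molecules of the two sides.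

How large is each shift in the barrier, set against the geometry's own level? For the dispersion term, at B3LYP-D3(BJ)/def2-SVP, in electronic energy, the D3(BJ) dispersion term lowers the barrier, counted from the separated molecules, by 8.1 kcal/mol. Turning to the basis set, going from B3LYP-D3(BJ)/def2-SVP to B3LYP-D3(BJ)/def2-TZVP//B3LYP-D3(BJ)/def2-SVP, in electronic energy in the gas phase, raises the barrier, counted from the separated molecules, by 2.2 kcal/mol. For the remaining level, going from B3LYP-D3(BJ)/def2-SVP to ωB97X-D/def2-SVP//B3LYP-D3(BJ)/def2-SVP, in electronic energy in the gas phase, raises the barrier, counted from the separated molecules, by 2.3 kcal/mol. Outside that comparison, ωB97M-V/def2-TZVP, which benchmarks usually find more accurate, gives this step a reaction energy of -77.9 kcal/mol on the same geometries. ωB97M-V/def2-TZVP also gives this step a barrier of 7.7 kcal/mol, though there it is not clearly the better level.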